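In the reaction `CN(C)C(=O)[C:9]1=[CH:7][C@@H:8](C)[O:2]1>>CN(C)C(=O)[C:9](/[CH:7]=[CH:8]/C)=[O:2]`, the carbonyl carbon of a dimethylamide group is bonded to C9, a methyl group and a hydrogen sit on C8, and a single hydrogen sits on C7. As drawn, from left to right, this step is a four-electron ring opening of a 2H-oxete. The reactant, `C[C@@H:8]1[CH:7]=[C:9](C(=O)N(C)C)[O:2]1`, is a four-membered ring of O2, C9, C7 and C8 with a double bond between C9 and C7, and O2 links C9 to C8. The product, `C/[CH:8]=[CH:7]/[C:9](=[O:2])C(=O)N(C)C`, is an open chain: C9 is a ketone carbon flanked by the amide carbonyl and C7, and the double bond between C7 and C8 is drawn trans, with the methyl group on C8 opposite C9. Of the ring bonds, O2-C8 breaks. O2-C9 rises to a double bond, C7-C8 rises to a double bond, and C9-C7 drops to a single bond. The stereocentre of the reactant at C8 has no counterpart in the product, where C8 is an alkene carbon. As its zero a barrier has the reactant at its lowest located minimum; all barriers rest on electronic energies from B3LYP-D3(BJ)/def2-SVP; the geometries are those optimised in the gas phase, and a solvent model enters by single-point energies on them. In the gas phase this step's barrier is 22.4 kcal/mol; in a conductor-like polarizable continuum model of toluene it is 21.6 kcal/mol, a shift of -0.8 kcal/mol with the change of medium. Looking at all 318 counted steps of this class, this change of medium moves the barrier by -0.9 kcal/mol in the median; -1.3 kcal/mol to -0.4 kcal/mol covers eight of ten steps; this step, itself counted, lies within that span. For a further step that belongs to this class, the estimate of the barrier in the conductor-like model of toluene is the value in the gas phase less 0.9 kcal/mol; the margin that goes with the estimate is 0.5 kcal/mol, the span's greatest distance from the median; the margin tells how well the one medium's barrier can stand in for the other's, nothing on the continuum model's accuracy; the margin of this class is larger than half of its median shift (0.5 kcal/mol against 0.9 kcal/mol): in eight of ten counted steps the barrier shifts the same way, by -1.3 kcal/mol at one end and -0.4 kcal/mol at the other. On the present step 22.4 kcal/mol less 0.9 kcal/mol comes out at 21.5 kcal/mol, beside 21.6 kcal/mol computed in the conductor-like model of toluene, a distance of 0.1 kcal/mol, inside the margin; the barrier in the gas phase, left as it is, lies 0.8 kcal/mol from the value computed in the conductor-like model of toluene.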